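`CC(C)(C)c1cccc(=[S:3])[nH:7]1.[OH2:6]`

One ring position changes in this series: the ring carbon bonded to N7 that does not carry S3. Four groups are tried on it: tert-butyl, methyl, nitro and fluoro. Here is the tert-butyl member with its reacting atoms labelled, water included: `CC(C)(C)c1cccc(=[S:3])[nH:7]1.[OH2:6]>>CC(C)(C)c1cccc([SH:3])[n:7]1.[OH2:6]`. The other three starting rings are drawn the same way, methyl `Cc1cccc(=S)[nH]1`, nitro `O=[N+]([O-])c1cccc(=S)[nH]1` and fluoro `Fc1cccc(=S)[nH]1`, each with one molecule of water `O` beside it.

Read the drawing from left to right. On the left stands a six-membered ring with a single nitrogen in it. That nitrogen is N7, and it carries the hydrogen H7. Its neighbour in the ring on one side carries S3 as a double-bonded sulfur, and its neighbour on the other side carries the varied group. Water brings the oxygen O6 and one of its hydrogens, H6. On the right, the former H7 is bonded to O6, the former H6 is bonded to S3, and N7 has no hydrogen on it, which gives the product ring `CC(C)(C)c1cccc([SH:3])[n:7]1` and a fresh molecule of water. Two bonds form and two break, and they are the same four in every member: H7-O6 forms, S3-H6 forms, H7-N7 breaks and O6-H6 breaks. Water works as the carrier, handing H6 to the sulfur and taking H7 from the nitrogen.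

The members differ in the atom that ties the group to the ring. In tert-butyl and methyl that atom is a carbon, and these two make one pair as drawn. The tert-butyl carbon carries three methyl groups, and the methyl carbon carries three hydrogens. In nitro the tying atom is a nitrogen with a formal positive charge, and one of its two oxygens has a formal negative charge. In fluoro it is a single fluorine atom with nothing further attached. In every member N7 stands between the carbon with the group and the carbon with S3.

Two things are open. How high is the barrier with each group on the ring, and what else changes along with it from member to member? For the energies that come now, unless the sentence names something else, read every energy as electronic energy at ωB97M-V/def2-TZVP on geometries from B3LYP-D3(BJ)/ma-def2-SVP (with p functions on hydrogen) in a conductor-like polarizable continuum model of water and every barrier as measured from the separated molecules; the geometries were optimised in that medium too.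

Do the two carbon-tied groups stay side by side, and where do nitro and fluoro land? In the calculation, in rising order of the barrier in electronic energy above the separated molecules at ωB97M-V/def2-TZVP//B3LYP-D3(BJ)/ma-def2-SVP (with p functions on hydrogen) in a conductor-like polarizable continuum model of water: the nitro member, 5.4 kcal/mol; the fluoro member, 6.5 kcal/mol; the tert-butyl member, 13.4 kcal/mol, and the methyl member, 13.9 kcal/mol, about the same. From the calculation that leaves a range of 8.5 kcal/mol between the lowest and the highest value of the barrier in electronic energy above the separated molecules at ωB97M-V/def2-TZVP//B3LYP-D3(BJ)/ma-def2-SVP (with p functions on hydrogen) in a conductor-like polarizable continuum model of water in the series.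

What changes along with those barriers? Take one quantity at a time, beginning at the transition state. The bond orders are of Wiberg's kind, in the IAO basis, at B3LYP-D3(BJ)/ma-def2-SVP (with p functions on hydrogen).

Two hydrogens are in motion, with O6 in the middle: H7 leaves N7 and lands on O6, and H6 leaves O6 and lands on S3. How far has H7 travelled? For this hydrogen, the optimised structures say that H7-N7 has covered 74% of the way to its product bond order at the transition state of the tert-butyl member, and H7-O6 has covered 73% of the way to its product bond order. On the same hydrogen, H7-N7 has covered 82% of the way to its product bond order at the transition state of the nitro member, and H7-O6 has covered 80% of the way to its product bond order.

How does the whole set of four bonds stand? On average the four forming and breaking bonds stand at 59% of their change in bond order at the transition state of the fluoro member, and the transition state of the fluoro member is central. For the other three, the transition state of the methyl member is late, the transition state of the nitro member is late, and the transition state of the tert-butyl member is late. How evenly do the bonds change? In rising order of the synchronicity at the transition state: the fluoro member, 0.78, and the nitro member, 0.78, about the same; the methyl member, 0.86, and the tert-butyl member, 0.86, about the same.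

Now the hydrogen from the water, H6, and its new bond to sulfur. In rising order of the share of its change in bond order that S3-H6 has made at the transition state: the fluoro member, 40%, and the nitro member, 41%, about the same; the methyl member, 48%, and the tert-butyl member, 49%, about the same. Does that share go along with the barrier here?

Among the four members, in every pair that differs in both, the lower barrier in electronic energy above the separated molecules at ωB97M-V/def2-TZVP//B3LYP-D3(BJ)/ma-def2-SVP (with p functions on hydrogen) in a conductor-like polarizable continuum model of water goes with the smaller share of its change in bond order that S3-H6 has made at the transition state; in one further pair the barrier differs though that share does not.

The bond that H6 gives up is O6-H6. In rising order of the share of its change in bond order that O6-H6 has made at the transition state: the fluoro member, 39%, and the nitro member, 41%, about the same; the methyl member, 47%, and the tert-butyl member, 48%, about the same. Does this share go along with the barrier too?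

Among the four members, in every pair that differs in both, the lower barrier in electronic energy above the separated molecules at ωB97M-V/def2-TZVP//B3LYP-D3(BJ)/ma-def2-SVP (with p functions on hydrogen) in a conductor-like polarizable continuum model of water goes with the smaller share of its change in bond order that O6-H6 has made at the transition state; in one further pair the barrier differs though that share does not.

One quantity remains, and it lies between the two sides of the reaction as drawn. Computed for each member, in rising order of the reaction energy in electronic energy between the separate, relaxed molecules of the two sides at ωB97M-V/def2-TZVP//B3LYP-D3(BJ)/ma-def2-SVP (with p functions on hydrogen) in a conductor-like polarizable continuum model of water: the fluoro member, -1.0 kcal/mol, and the nitro member, -0.9 kcal/mol, about the same; the tert-butyl member, 7.6 kcal/mol, and the methyl member, 8.0 kcal/mol, about the same. Does the reaction energy go along with the barrier here?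

Among the four members, in every pair that differs in both, the lower barrier in electronic energy above the separated molecules at ωB97M-V/def2-TZVP//B3LYP-D3(BJ)/ma-def2-SVP (with p functions on hydrogen) in a conductor-like polarizable continuum model of water goes with the lower reaction energy between the separate, relaxed molecules of the two sides; in one further pair the barrier differs though the reaction energy does not.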